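What sits on the reacting atoms? Start with the two molecules as drawn. The azide `C=C[N:1]=[N+:9]=[N-:3]` carries a vinyl group on N1, and N3 is its free end. The alkyne `C[C:6]#[C:5]c1ccco1` carries a furan ring on C5 and a methyl group on C6. Each alkyne carbon can meet either end of the azide, so two products can be drawn.

On path 2, `C=C[N:1]=[N+:9]=[N-:3].C[C:6]#[C:5]c1ccco1>>C=C[n:1]1[n:9][n:3][c:6](C)[c:5]1-c1ccco1`, N1-C5 and N3-C6 form. On path 1, `C=C[N:1]=[N+:9]=[N-:3].C[C:6]#[C:5]c1ccco1>>C=C[n:1]1[n:9][n:3][c:5](-c2ccco2)[c:6]1C`, N1-C6 and N3-C5 form. Each product holds a new ring of five atoms, three nitrogens and two carbons. The paths differ in the neighbour of the vinyl-bearing N1: the furan ring on path 2, the methyl group on path 1.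

What could one expect from the structures alone? The forecaster reasoned that the furan ring would push electron density onto the triple bond, so that C6 would carry the larger coefficient in the accepting orbital of the alkyne, a mistaken inference, since it is in the donor orbital that such a push favours C6. It thought that the donor orbital of the azide would be concentrated on N1. It reasoned that matching the large lobes would pair N1 with C6 and N3 with C5, and that this pairing would be path 1. It argued that on path 2 the furan ring would have to settle next to the vinyl group on N1. It argued that on path 1 the methyl group would take that place and the furan ring would stay coplanar with the growing ring. The forecaster expected that path 1 would have the lower barrier.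

On the energies, the level is ωB97M-V/def2-TZVP//B3LYP-D3(BJ)/def2-SVP in the gas phase, the energies are given in electronic energy and a barrier is counted from the separated molecules, unless something else is named. The blind forecast that path 1 would have the lower barrier does not hold: the barrier in electronic energy above the separated molecules at ωB97M-V/def2-TZVP//B3LYP-D3(BJ)/def2-SVP in the gas phase on path 2, 21.1 kcal/mol, and that on path 1, 20.4 kcal/mol, are about the same.

How wide is the gap between the two? The barrier in electronic energy above the separated molecules at ωB97M-V/def2-TZVP//B3LYP-D3(BJ)/def2-SVP in the gas phase of path 1 and that of path 2 lie 0.7 kcal/mol apart, which counts as about the same. Path 1 and path 2 lie too close to name a winner.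

Could the two transition states still differ in shape? That calls for the lengths of the forming bonds on each path. N3-C6 at the transition state of path 2, 2.11 Å, is shorter than N1-C5, 2.27 Å. N1-C6 at the transition state of path 1, 2.24 Å, is longer than N3-C5, 2.19 Å.

Do unequal lengths mean unequal progress? Lengths alone leave that open, and a measure of bond change is needed: by bond order is meant the Wiberg bond order in the IAO basis, at B3LYP-D3(BJ)/def2-SVP. At the transition state of path 2, N3-C6 and N1-C5 are about equally far along, and N3-C5 and N1-C6 are about equally far along at the transition state of path 1. Set side by side, the two paths are about the same in the mean share of their change in bond order that the two forming bonds have made and the synchronicity, all at the transition state.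

Where on the path do the saddle points stand? The transition state is early in both paths.

What remains to be checked is the product end of each path. The reaction energy in electronic energy between the separate, relaxed molecules of the two sides at ωB97M-V/def2-TZVP//B3LYP-D3(BJ)/def2-SVP in the gas phase on path 2, -70.0 kcal/mol, is higher than that on path 1, -72.0 kcal/mol.

And what do the barriers look like at the level of the geometries? The barrier in electronic energy above the separated molecules at B3LYP-D3(BJ)/def2-SVP in the gas phase on path 2, 14.4 kcal/mol, and that on path 1, 14.3 kcal/mol, are about the same.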